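Which bonds have to be made and broken, by their atom labels, in `CC[S@@:8](=O)[O:3][CH2:4][C:7]#[C:2]COC>>CC[S@@:8](=O)(=[O:3])[C:2](COC)=[C:7]=[CH2:4]`? As drawn, from left to right, this step is a [2,3] rearrangement of a propargyl sulfinate to an allenyl sulfone. C2-S8 forms and C4-O3 breaks. What do you have on the left? The reactant is a sulfinate: S8 carries an ethyl group, one doubly bound oxygen and O3, and O3 is joined to the methylene carbon C4. C4 is joined to C7, and C7 and C2 are the two carbons of a triple bond. C2 carries a methoxymethyl group. You can read S8, O3, C4, C7 and C2 as a chain of five atoms, and the new bond C2-S8 joins its two ends. What do you have on the right? The product is a sulfone: S8 bears the ethyl group, two doubly bound oxygens and C2. Now look at the carbons: C2, C7 and C4 make up an allene, with C7 in the middle and C4 as a methylene end, and C2 carries S8 and the methoxymethyl group. What changes along the chain? O3-S8 rises to a double bond, C7-C4 rises to a double bond, and C2-C7, the triple bond of the reactant, drops to a double bond. The two levels differ in how the energy is computed, not in the structures: the geometries are those of B3LYP-D3(BJ)/def2-SVP; reaction energies are differences between the reactant and the product, each at its lowest located minimum; all energies are electronic energies in the gas phase. This step's reaction energy reads -11.3 kcal/mol at M06-2X/def2-TZVP and -14.7 kcal/mol at ωB97M-V/def2-TZVP, a shift of -3.4 kcal/mol. In this class, with 78 steps counted, shifts run from -3.6 kcal/mol to -2.5 kcal/mol in eight cases of ten, with a median of -3.1 kcal/mol; among those counted, this step lies inside that span. For a further step in this class, take 3.1 kcal/mol off the value at M06-2X/def2-TZVP, and the result estimates that step's reaction energy at ωB97M-V/def2-TZVP, with a margin of 0.6 kcal/mol (how far that span reaches from its median); such a margin covers the move from one level to the other and says nothing of the error left at the second. Worked on this step, -11.3 kcal/mol less 3.1 kcal/mol makes -14.4 kcal/mol; the calculation at ωB97M-V/def2-TZVP has -14.7 kcal/mol, a gap of 0.3 kcal/mol, inside the margin.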